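`FC(F)(F)[C:3]#[N+:8][O-:9].CC(=O)/[CH:4]=[CH:6]/N(C)C`

Two bonds have to be made, C3-C6 and O9-C4, in `FC(F)(F)[C:3]#[N+:8][O-:9].CC(=O)/[CH:4]=[CH:6]/N(C)C>>CC(=O)[C@@H:4]1[O:9][N:8]=[C:3](C(F)(F)F)[C@H:6]1N(C)C`. As drawn, no bond breaks outright: C6-C4 drops to a single bond, and the triple bond C3-N8 becomes a double bond. The step drawn here, read from left to right, is a 1,3-dipolar cycloaddition of a nitrile oxide to an alkene. On the left, C3 carries the trifluoromethyl group, and N8, with its positive formal charge, joins C3 to O9, which has the negative formal charge. In the other molecule, C4 bears the acetyl group and C6 the dimethylamino group. The product has no formal charges and holds a five-membered ring of O9, N8, C3, C6 and C4.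

The saddle point and the minima on both sides were optimised at B3LYP-D3(BJ)/def2-SVP in the gas phase. At the saddle point the reacting atoms form a ring of five atoms, and the arrangement is s-cis: the oxygen of the carbonyl group on C4 lies on the same side of its bond to C4 as the double bond C6-C4. How high is this saddle point, and how far does the number differ from level to level? What does each level give for the reaction energy?

Here, unless the sentence names something else, read every energy as electronic energy at B3LYP-D3(BJ)/def2-SVP in the gas phase and every barrier as measured from the separated molecules. The calculation assigns the step a barrier of 9.5 kcal/mol above the separated molecules, in electronic energy at B3LYP-D3(BJ)/def2-SVP in the gas phase. The overall change comes out as a reaction energy of -34.5 kcal/mol between the separate, relaxed molecules of the two sides, in electronic energy at B3LYP-D3(BJ)/def2-SVP in the gas phase.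

The next level keeps the basis set and replaces the functional, as a single point on the structures already found. It yields a barrier of 14.2 kcal/mol above the separated molecules, in electronic energy at ωB97X-D/def2-SVP//B3LYP-D3(BJ)/def2-SVP in the gas phase. With B3LYP-D3(BJ)/def2-SVP as the reference, ωB97X-D/def2-SVP//B3LYP-D3(BJ)/def2-SVP gives a barrier, counted from the separated molecules, that is 4.7 kcal/mol higher, in electronic energy in the gas phase. For the two sides of the step, the computed value is a reaction energy of -41.7 kcal/mol between the separate, relaxed molecules of the two sides, in electronic energy at ωB97X-D/def2-SVP//B3LYP-D3(BJ)/def2-SVP in the gas phase.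

The last level keeps that functional and replaces the basis set, again as a single point. Here the step has a barrier of 18.2 kcal/mol above the separated molecules, in electronic energy at ωB97X-D/def2-TZVP//B3LYP-D3(BJ)/def2-SVP in the gas phase. With B3LYP-D3(BJ)/def2-SVP as the reference, ωB97X-D/def2-TZVP//B3LYP-D3(BJ)/def2-SVP gives a barrier, counted from the separated molecules, that is 8.7 kcal/mol higher, in electronic energy in the gas phase. Between the two sides, the calculation places a reaction energy of -36.6 kcal/mol between the separate, relaxed molecules of the two sides, in electronic energy at ωB97X-D/def2-TZVP//B3LYP-D3(BJ)/def2-SVP in the gas phase.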